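In the step `C[CH2:1][C:5](=O)[CH:6]=[C:2]=N>>[H]/N=[C:2](\[CH:6]=[C:5]=O)[CH2:1]C`, the reactant carries an ethyl group on the carbonyl carbon C5, attached through its methylene carbon C1, and C5 is joined on its other side to the carbon C6. Its class: steps of two public data sets, computed anew, in which bonds between the same elements form, break and change their order in the same pattern. The reactant is an acyl ketenimine: C6 bears one hydrogen and is double-bonded to C2, and C2 is double-bonded in turn to a nitrogen that bears one hydrogen, so C6, C2 and the nitrogen make up a chain of two cumulated double bonds. C2 bears no hydrogen and no carbon group besides C6. C1 bears two hydrogens and the methyl group of the ethyl chain, and C5 bears the carbonyl oxygen. Along the chain, C2 stands two bonds from C5, with C6 between them. The two sides are isomers: one molecule enters the step, one molecule comes out, and no atom is gained or lost. One bond breaks and one forms: C1-C5 breaks and C1-C2 forms, so the ethyl group parts from the carbonyl carbon and is bonded to C2 in the product. Two further bonds change as drawn: C5-C6 rises to a double bond and C6-C2 drops to a single bond. At the saddle point, the reacting atoms C1, C5, C6 and C2 form a ring of four atoms. The product `[H]/N=[C:2](\[CH:6]=[C:5]=O)[CH2:1]C` is an imidoylketene: C2 now bears the ethyl group beside C6 and the imine nitrogen, and C5 now bears the oxygen and C6 as the end of a ketene unit. Both barriers are electronic energies in the gas phase, counted from the minimum at the reactant end of the path, on geometries from B3LYP-D3(BJ)/def2-SVP. This step's barrier is 64.1 kcal/mol at M06-2X/def2-TZVP and 63.3 kcal/mol at ωB97M-V/def2-TZVP: it moves by -0.8 kcal/mol. The class's own record, 808 steps computed alike: a median move of +0.4 kcal/mol, eight of ten from -1.1 kcal/mol to +2.2 kcal/mol: this step lies inside that span. A small median move, +0.4 kcal/mol: what counts on a next step of this class computed alike is the allowance, 1.8 kcal/mol around the barrier at M06-2X/def2-TZVP with the median added: it held in eight of ten or more of these steps. This step's own sum, 64.5 kcal/mol, misses its barrier at ωB97M-V/def2-TZVP by 1.2 kcal/mol: within the allowance; with nothing added the two barriers lie 0.8 kcal/mol apart; this step is one of the 808 steps counted.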